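What barrier does the step `COC(=O)C[N:8]=[N+:4]=[N-:2].CO/[CH:1]=[CH:7]/C>>COC(=O)C[N:8]1[N:4]=[N:2][C@H:7](C)[C@H:1]1OC` have at each level of theory, and how far apart do those levels put it?

The ring of atoms in which the bonds change has five members at the saddle point: N8, N4, N2, C7 and C1. The azide `COC(=O)C[N:8]=[N+:4]=[N-:2]` contributes N8, which carries the methylene next to the ester group, with N4 in the middle of its chain and N2 at the end. The alkene `C/[CH:7]=[CH:1]/OC` contributes C1, which bears the methoxy group, and C7, which bears the methyl group. Two bonds form: N8-C1 and N2-C7. C1-C7 drops to a single bond, and N8-N4 drops to a single bond as well. The step drawn here, read from left to right, is a 1,3-dipolar cycloaddition of an azide to an alkene.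

The saddle point and the minima on both sides were optimised at B3LYP-D3(BJ)/def2-SVP, and every other level here is a single point on those structures. Three questions stand open. How far does each single point shift the barrier from the level of the geometry? How high is the barrier at each level? What reaction energy does each level give? For the numbers that now enter, unless something else is named, an energy here is an electronic energy at B3LYP-D3(BJ)/def2-SVP in the gas phase and a barrier is counted from the separated molecules.

Take the single points one functional after another. From B3LYP-D3(BJ)/def2-SVP to B3LYP/6-31G(d)//B3LYP-D3(BJ)/def2-SVP the barrier, counted from the separated molecules, rises by 6.7 kcal/mol; both barriers are in electronic energy in the gas phase. With the functional of the geometry on another basis set, from B3LYP-D3(BJ)/def2-SVP to B3LYP-D3(BJ)/def2-TZVP//B3LYP-D3(BJ)/def2-SVP the barrier, counted from the separated molecules, rises by 4.6 kcal/mol; both barriers are in electronic energy in the gas phase. For a second functional, from B3LYP-D3(BJ)/def2-SVP to PBE0-D3(BJ)/def2-TZVP//B3LYP-D3(BJ)/def2-SVP the barrier, counted from the separated molecules, rises by 4.4 kcal/mol; both barriers are in electronic energy in the gas phase. With a third functional on the basis set of the geometry, from B3LYP-D3(BJ)/def2-SVP to ωB97X-D/def2-SVP//B3LYP-D3(BJ)/def2-SVP the barrier, counted from the separated molecules, rises by 4.7 kcal/mol; both barriers are in electronic energy in the gas phase. With that third functional on the basis set of the two preceding single points, from B3LYP-D3(BJ)/def2-SVP to ωB97X-D/def2-TZVP//B3LYP-D3(BJ)/def2-SVP the barrier, counted from the separated molecules, rises by 9.3 kcal/mol; both barriers are in electronic energy in the gas phase.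

How high, then, is the barrier itself? Level after level on the same structures (the saddle point and the minima on both sides, from B3LYP-D3(BJ)/def2-SVP), the barrier in electronic energy above the separated molecules in the gas phase reads 11.3 kcal/mol at B3LYP-D3(BJ)/def2-SVP, 18.0 kcal/mol at B3LYP/6-31G(d), 15.9 kcal/mol at B3LYP-D3(BJ)/def2-TZVP, 15.7 kcal/mol at PBE0-D3(BJ)/def2-TZVP, 16.0 kcal/mol at ωB97X-D/def2-SVP and 20.6 kcal/mol at ωB97X-D/def2-TZVP.

Now the reaction energies, in the same order of levels. The calculation gives a -30.9 kcal/mol reaction energy at B3LYP-D3(BJ)/def2-SVP in the gas phase, in electronic energy, between the separate, relaxed molecules of the two sides. Next come a -25.9 kcal/mol reaction energy at B3LYP/6-31G(d)//B3LYP-D3(BJ)/def2-SVP in the gas phase, in electronic energy, between the separate, relaxed molecules of the two sides, a -24.5 kcal/mol reaction energy at B3LYP-D3(BJ)/def2-TZVP//B3LYP-D3(BJ)/def2-SVP in the gas phase, in electronic energy, between the separate, relaxed molecules of the two sides and a -33.4 kcal/mol reaction energy at PBE0-D3(BJ)/def2-TZVP//B3LYP-D3(BJ)/def2-SVP in the gas phase, in electronic energy, between the separate, relaxed molecules of the two sides. The third functional then gives a -37.8 kcal/mol reaction energy at ωB97X-D/def2-SVP//B3LYP-D3(BJ)/def2-SVP in the gas phase, in electronic energy, between the separate, relaxed molecules of the two sides and a -31.4 kcal/mol reaction energy at ωB97X-D/def2-TZVP//B3LYP-D3(BJ)/def2-SVP in the gas phase, in electronic energy, between the separate, relaxed molecules of the two sides.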